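`[CoH:4]<-1(<-[P:3](c2ccccc2)(c2ccccc2)c2ccccc2)(<-[C-:5]#[O+])(<-[C-]#[O+])<-[CH:2](=[CH2:1]1)CCCc1c(OC)nccn1`

Next to the metal sit the hydride H4 and the side-on alkene C2-C1 of this cobalt complex: `[CoH:4]<-1(<-[P:3](c2ccccc2)(c2ccccc2)c2ccccc2)(<-[C-:5]#[O+])(<-[C-]#[O+])<-[CH:2](=[CH2:1]1)CCCc1c(OC)nccn1>>[Co:4](<-[P:3](c1ccccc1)(c1ccccc1)c1ccccc1)(<-[C-]#[O+])(<-[C-:5]#[O+])[C@@H:2](CCCc1c(nccn1)OC)[CH3:1]`. The alkene carbon C2 carries a saturated chain that ends in a methoxypyrazine ring. At the start Co4 holds triphenylphosphine and two carbon monoxide ligands. At the start P3 stands beside H4 on Co4, and at the end it still stands beside H4. What kind of step is this? The step is an insertion of an alkene into a cobalt-hydrogen bond that gives the branched alkyl. C1-H4 forms, and Co4-H4 and Co4-C1 pass into an agostic contact. Though it is not drawn, at the end H4 and C1 are still held by Co4, an agostic contact. A full answer now turns to the method, then the forecast, then the calculation. Structures and energies were computed with OrbMol v2, a neural network potential; OrbMol v2 imitates ωB97M-V/def2-TZVPD, and a small network taught at that level on similar steps corrected both geometries and energies. All three points were treated as singlets.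

The forecaster saw the structures, the type of step, the method and a remark on the start, but no number. The forecaster read the metal as a saturated five-coordinate centre and reasoned that insertion left an open site, only partly filled by a new agostic contact from the C1-H4 bond. It judged the intrinsic migration easy, the hydride being very mobile and the alkene held only moderately. It expected the cost to come instead from turning the alkene into the plane of the Co4-H4 bond, which gave up some electron donation from metal to alkene, with the phosphine beside H4 crowding that motion. It reasoned further that keeping Co4 on the substituted carbon C2 pressed the long chain against the phenyl groups and placed the new metal-carbon bond on the more hindered carbon, while the electron-rich phosphine held the alkene more firmly than a third carbonyl would. The forecaster judged the distant methoxypyrazine of little weight unless it folded back, and allowed that some dispersion contact in the minimum was partly lost on the way up. It settled on a modest barrier. It pictured a compact, four-centred saddle point with H4 bridging Co4 and C1, and, taking the step as roughly level to mildly downhill with agostic support afterward, expected the hydrogen to be moderately transferred, with Co4-H4 little stretched and C1-H4 still long.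

How tall is the barrier? Barriers count from the starting minimum, in gas-phase electronic energy. The calculation located a saddle point 9.6 kcal/mol above the start. The barrier rests on one initial conformer. The end lies at -0.4 kcal/mol against the start, which counts as level. For the barrier the forecast stood at 11.0 kcal/mol, 1.4 kcal/mol too high. Zero-point energy is left out of the electronic energies, and a hydrogen moves in this step.

How far has the hydrogen travelled at the transition state? C1-H4 is 1.65 Å at the saddle and 1.17 Å in the second minimum. For C1-H4 in the transition state the guess was 1.68 Å, 0.03 Å too long. In the first minimum Co4-H4 is 1.47 Å, at the transition state 1.49 Å, in the second minimum 1.74 Å. The guess for Co4-H4 in the transition state, 1.55 Å, was 0.06 Å too long. At the transition state Co4-C1 is 2.10 Å; it is 2.06 Å in the first minimum and 2.20 Å in the second minimum.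

What does the rest of the frame do? Co4-C2 goes from 2.07 Å at the saddle to 1.96 Å in the second minimum, and C2-C1 runs from 1.39 Å through 1.41 Å in the transition structure to 1.50 Å. Co4-C5 is 1.81 Å in the first minimum, 1.77 Å at the transition state and 1.76 Å in the second minimum. The angle C2-Co4-H4 measures 86° at the saddle, and at the transition state the angle Co4-H4-C1 comes to 84°. The alkene starts turned across the bond from Co4 to H4 and has not fully lined up at the saddle point. One arrangement of the ligands was computed, and no other reactive group of the molecule was examined. Which carbon ends on cobalt was set by the drawing and not found by the calculation.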